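`CC(C)(C)[C@H:1]([CH3:9])[N+:3](C)(C)[O-:8]`

A: C1 carries a tert-butyl group, one hydrogen, the methyl carbon C9 and the nitrogen N3, all in `CC(C)(C)[C@H:1]([CH3:9])[N+:3](C)(C)[O-:8]>>CC(C)(C)[CH:1]=[CH2:9].C[N:3](C)[OH:8]`.

B: And what sits on the nitrogen?

A: N3 bears two methyl groups and O8. As drawn, N3 has a formal plus charge and O8 a formal minus charge, and the molecule as a whole is neutral.

B: Which hydrogen ends up on O8?

A: H9, one of the three hydrogens on C9. The quaternary carbon of the tert-butyl group carries no hydrogen, and neither does N3, so C9 is the one neighbour of C1 with a hydrogen to give.

B: Then which bonds change?

A: H9-O8 forms. H9-C9 breaks, and C1-N3 breaks as well. That makes one bond formed and two broken.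

B: Are C9 and C1 bonded on both sides of the arrow?

A: Yes, and C9-C1 rises to a double bond. The methyl groups on N3 and the tert-butyl group on C1 keep all their bonds.

B: What are the two products, then?

A: The carbon skeleton becomes the alkene `[CH2:9]=[CH:1]C(C)(C)C`, with the tert-butyl group on C1 and a methylene end at C9. The nitrogen unit leaves with its oxygen and takes H9 along, which gives the hydroxylamine `C[N:3](C)[OH:8]`. Its N3 carries the two methyl groups, and its O8 carries the former H9. Neither product bears a formal charge.

B: And the stereocentre?

A: C1 is a stereocentre in the reactant as drawn; in the alkene it is a plain alkene carbon with one hydrogen.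

B: What does the calculation give for the saddle point of this step?

A: No structure was relaxed in a solvent: each number there rests on single points at the gas-phase geometries and is set against the gas phase; energies are electronic, at B3LYP-D3(BJ)/def2-SVP, the barrier counted from the minimum at the reactant end of the path; 0.5 kcal/mol or less counts as about the same.

A: The calculation finds a barrier of 13.3 kcal/mol in the gas phase.

B: For acetonitrile, the conductor-like model raises the barrier by 5.0 kcal/mol; SMD raises it by 3.7 kcal/mol.

A: For toluene, the conductor-like model raises the barrier by 2.7 kcal/mol; SMD raises it by 1.4 kcal/mol.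

B: In the conductor-like model the barrier comes out 2.3 kcal/mol higher in acetonitrile than in toluene.

A: Charges are IAO charges.

B: The named atoms are C1, N3, C9, O8 and H9 as drawn: H9-O8 forms, H9-C9 breaks, C1-N3 breaks and C9-C1 rises to a double bond.

A: At the transition state the named atoms bear 0.25 e less charge, signs aside, than at the reactant end of the path.

B: Take 100 steps computed alike whose named atoms bear over 0.10 e less charge, signs aside, at the transition state: acetonitrile in the conductor-like model lowers the barrier in 31 of them, leaves it about the same in 36 and raises it in 33; this step is among the 33 with the higher barrier; in SMD acetonitrile raises this step's barrier. B3LYP-D3(BJ)/def2-SVP puts this step's gas-phase barrier too low: on the same geometries ωB97M-V/def2-TZVP gives 23.4 kcal/mol.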